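Which groups sit on the reacting atoms? The reaction as drawn is `c1(-[c:6]2[n:10][n:1][c:11](C)[n:2][n:9]2)ccc(cc1)C(N[C@@H](C(=O)N[C@@H](C)COC(C)=O)CC(O)=O)=O.[CH:4]1CC[CH:8]=1>>c1cc(ccc1C(N[C@H](CC(O)=O)C(N[C@H](COC(=O)C)C)=O)=O)[C@:6]12[C@H:4]3[C@@H:8]([C@:11](C)([N:1]=[N:10]1)[N:2]=[N:9]2)CC3`. C6 bears a benzene ring, and the para position of that benzene ring carries an amide carbonyl. C11 bears a methyl group. C4 and C8 bear one hydrogen each, and each is joined to a ring methylene.

What kind of step is this? The reaction is a cycloaddition of an alkene to a tetrazine, as far as the bicycle that still holds nitrogen.

Which bonds must change? C6-C4 forms and C11-C8 forms. C4-C8 falls to a single bond. N10-N1 turns into a double bond, and N2-N9 turns into a double bond.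

What might the structures promise for the barrier? The forecaster saw the drawings, the changing bonds, the method and the questions, and no number. The forecaster reasoned that the tetrazine would be electron-poor, with a low-lying acceptor orbital. The forecaster judged that the cyclobutene alkene would be a reactive partner. The forecaster reasoned that the methyl group would weakly lower the electrophilicity of the tetrazine, and it thought that the aryl group would offset this. The forecaster thought that bending the tetrazine into a boat should be the main cost.

How should the two forming bonds compare? The forecaster pictured a transition state that would be early and nearly synchronous. The forecaster reasoned that C6 would be the more electrophilic site, since the methyl group should donate into C11. The forecaster expected C6-C4 to be slightly shorter than C11-C8. A neural network potential named OrbMol v2 provided structures and energies. The potential imitates ωB97M-V/def2-TZVPD. Geometries and energies both carry a correction from a small network taught on related steps at the potential's target DFT level.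

How long are these bonds at the saddle point? C11-C8 in the transition structure, 2.12 Å, is shorter than C6-C4, 2.17 Å. The blind forecast of 2.20 Å for C6-C4 in the transition state is 0.03 Å longer than the calculated value. For the bond to the methyl-bearing carbon, the guess of 2.26 Å for C11-C8 is 0.14 Å longer than the calculated value. The bicycle itself has C6-C4 of length 1.55 Å at the path's end, and C11-C8 measuring 1.54 Å at the path's end.

What do the bonds at the saddle point look like in terms of electrons shared? GFN2-xTB provided the Wiberg bond orders and the charges. The forming bonds show a C6-C4 bond order of 0.28 at the saddle point and a C11-C8 bond order of 0.31. The alkene bond has a C4-C8 bond order of 1.52. Inside the ring, the computation finds an N10-N1 bond order of 1.54 and an N2-N9 bond order of 1.55.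

How large is the barrier? Barriers count from the partners' complex, as gas-phase electronic energy. The climb comes out as a 14.9 kcal/mol barrier. The blind forecast of 15.0 kcal/mol for the barrier lies 0.1 kcal/mol over the calculated value. A single conformer and arrangement of the partners was followed, and a lower one is not ruled out.

Where does the step finish? The bicycle comes with a reaction energy of -23.5 kcal/mol between the minima at either end.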